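What can be read off before anything is computed? The dipole `N#C[C:3]#[N+:4][O-:1]` carries a cyano group on its carbon C3. Next to C3 stands N4, and N4 bears the oxygen O1. The alkene `CC(=O)O[CH:8]=[C:6](C)C` has two different ends: C8 carries one hydrogen and the oxygen of the ester group, and C6 carries two methyl groups. The two ends of the dipole differ and the two ends of the alkene differ, so they can be joined in two ways. Either way, a ring of five atoms closes, made of C3, N4, O1, C6 and C8.

What has to be settled next is which atoms meet. On the methyl-bearing carbon at oxygen path, C3-C8 forms and O1-C6 forms, as in `N#C[C:3]#[N+:4][O-:1].CC(=O)O[CH:8]=[C:6](C)C>>CC(=O)O[C@H:8]1[C:3](C#N)=[N:4][O:1][C:6]1(C)C`. On the methyl-bearing carbon at carbon path, C3-C6 forms and O1-C8 forms, as in `N#C[C:3]#[N+:4][O-:1].CC(=O)O[CH:8]=[C:6](C)C>>CC(=O)O[C@H:8]1[O:1][N:4]=[C:3](C#N)[C:6]1(C)C`. On both paths C8-C6 drops to a single bond and C3-N4 drops to a double bond.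

Which of the two should have the smaller barrier? From the structures, the forecaster reasoned that the ester oxygen donated into the double bond. It reasoned that C6 would then be the nucleophilic end of the alkene and that C8 could carry positive character. The forecaster argued that the cyano group made the dipole electron-poor and C3 its electrophilic end. The forecaster expected that electronics would therefore pair C3 with C6 and O1 with C8. The forecaster pictured the other pairing as leaving positive charge on C6 with only the methyl groups to support it. The two methyl groups on C6 should hinder the approach of the carbon end, but the forecaster judged that the slender dipole would keep this penalty from overriding the electronic bias. The forecaster expected that the path named methyl-bearing carbon at carbon would have the lower barrier.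

Unless something else is named, an energy here is an electronic energy at ωB97M-V/def2-TZVP on geometries from B3LYP-D3(BJ)/def2-SVP in the gas phase, and a barrier is counted from the separated molecules. On the barriers themselves, the blind forecast that the methyl-bearing carbon at carbon path would have the lower barrier does not hold: the barrier in electronic energy above the separated molecules at ωB97M-V/def2-TZVP//B3LYP-D3(BJ)/def2-SVP in the gas phase on the methyl-bearing carbon at carbon path, 13.4 kcal/mol, and that on the methyl-bearing carbon at oxygen path, 14.1 kcal/mol, are about the same.

What do the two saddle points look like? In each, the reacting atoms form a ring of five atoms. The structure that joins C3 to C8 shows 2.24 Å for C3-C8 and 2.40 Å for O1-C6 at the transition state of the methyl-bearing carbon at oxygen path. The structure that joins C3 to C6 shows 2.24 Å for C3-C6 and 2.44 Å for O1-C8 at the transition state of the methyl-bearing carbon at carbon path.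

How far have the bonds come at these distances? Lengths by themselves leave that open, and a measure of bond change is needed. The bond orders are of Wiberg's kind, in the IAO basis, at B3LYP-D3(BJ)/def2-SVP. Measured that way, the two paths are about the same in the mean share of their change in bond order that the two forming bonds have made and the synchronicity, all at the transition state. As for the place of the saddle points along the path, the transition state is early in both paths.

Can the two paths be ranked by their barriers? Set side by side in the calculation, the barrier in electronic energy above the separated molecules at ωB97M-V/def2-TZVP//B3LYP-D3(BJ)/def2-SVP in the gas phase of the methyl-bearing carbon at oxygen path and that of the methyl-bearing carbon at carbon path lie 0.7 kcal/mol apart, which counts as about the same. The methyl-bearing carbon at carbon path and the methyl-bearing carbon at oxygen path lie too close to name a winner.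

What of the two ring products, `CC(=O)O[C@H]1C(C#N)=NOC1(C)C` and `CC(=O)O[C@H]1ON=C(C#N)C1(C)C`? The reaction energy in electronic energy between the separate, relaxed molecules of the two sides at ωB97M-V/def2-TZVP//B3LYP-D3(BJ)/def2-SVP in the gas phase on the methyl-bearing carbon at oxygen path, -55.0 kcal/mol, is higher than that on the methyl-bearing carbon at carbon path, -56.1 kcal/mol.

One question remains: what does the level used for the geometries give for the same two barriers? The barrier in electronic energy above the separated molecules at B3LYP-D3(BJ)/def2-SVP in the gas phase on the methyl-bearing carbon at carbon path, 9.5 kcal/mol, and that on the methyl-bearing carbon at oxygen path, 10.2 kcal/mol, are about the same.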